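Start with the drawing: `C[c:8]1nc[cH:4][n:5][n:2]1.c1cc(C[C:9]#[CH:3])co1>>C[c:8]1nc[cH:4][cH:3][c:9]1Cc1ccoc1.[N:5]#[N:2]`. To name the molecules, partner A is `C[c:8]1nc[cH:4][n:5][n:2]1`, which bears N2, C4, N5 and C8, and partner B is `[CH:3]#[C:9]Cc1ccoc1`, which bears C3 and C9. Partner A is a six-membered ring that holds three nitrogens. C8 carries the methyl group and sits between N2 and the third ring nitrogen, while C4 carries a hydrogen and sits between N5 and a ring carbon. N2 and N5 are bonded to each other. In partner B, C3 is the alkyne end with its hydrogen, and C9 carries the methylene group that ties the alkyne to the furan ring.

Two bonds form, C8-C9 and C4-C3, and two break, C8-N2 and N5-C4. N2 and N5 leave as `N#N`, and the remaining atoms make up `Cc1ncccc1Cc1ccoc1`. That product holds a six-membered ring with one nitrogen. As drawn, from left to right, this step is a Diels-Alder reaction of a triazine or pyridazine with an alkyne in which dinitrogen leaves in the same kinetic step. From the saddle point the path followed at this level leads down to the aromatic ring and dinitrogen and passes the bicyclic adduct's geometry without stopping at a minimum.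

So each new bond has its own pair of carbons: one pair carries the methyl and methylene groups, the other carries two hydrogens. Which pair has closed in on each other at the saddle point? And do the two ring bonds open while the new ones are still forming?

Of the two new bonds, C4-C3 at the transition state, 2.07 Å, is shorter than C8-C9, 2.32 Å. On the ring side, the starting structure has C8-N2 at 1.34 Å at the reactant end of the path and N5-C4 at 1.33 Å. At the saddle point, C8-N2 at the transition state, 1.38 Å, and N5-C4, 1.38 Å, are about the same.

Next, the bonding itself: bond orders are Wiberg bond orders in the IAO basis and charges are IAO charges, at B3LYP-D3(BJ)/def2-SVP. How far has each bond come? For the new bonds, C8-C9 has covered 21% of the way to its product bond order at the transition state, and C4-C3 has covered 28% of the way to its product bond order. For the ring bonds, at the transition state, N5-C4 and C8-N2 are about equally far along. Where does that put the saddle point between the two ends? On average the four forming and breaking bonds stand at 20% of their change in bond order at the transition state, and the saddle point is early.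

Now the sequence of events. Along the path C8-N2 lags behind C4-C3, and along the path N5-C4 lags behind C8-C9. Along the path N5-C4 and C8-N2 change together. The path runs in two stages through a single transition state, with no minimum between them. What moves as the molecules cross the top? The saddle point has a single imaginary frequency of 492i cm-1. Of the stretching of the four forming and breaking bonds in the imaginary mode, C4-C3 makes up 60%, and of the stretching of the four forming and breaking bonds in the imaginary mode, C8-C9 makes up 37%.

Then the price of the climb. For the energies, the level is ωB97M-V/def2-TZVP//B3LYP-D3(BJ)/def2-SVP in the gas phase, the energies are given in electronic energy and a barrier is counted from the separated molecules, unless something else is named. The calculation puts the step at a 24.4 kcal/mol barrier above the separated molecules, in electronic energy at ωB97M-V/def2-TZVP//B3LYP-D3(BJ)/def2-SVP in the gas phase. What does it cost to bend each partner into shape? The electronic distortion energy of partner A at B3LYP-D3(BJ)/def2-SVP in the gas phase, 21.0 kcal/mol, is larger than that of partner B, 13.8 kcal/mol. Against that cost stands an electronic interaction energy of -14.6 kcal/mol between the two distorted partners at the transition state at B3LYP-D3(BJ)/def2-SVP in the gas phase. Where does the step end? It closes with a reaction energy of -99.9 kcal/mol between the separate, relaxed molecules of the two sides, in electronic energy at ωB97M-V/def2-TZVP//B3LYP-D3(BJ)/def2-SVP in the gas phase.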